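`c1ccc(S[C:2]([O:4][CH2:3][CH:1]=[CH2:9])=[S:5])nc1`

One bond has to form, S5-C9, and one has to break, O4-C3, in `c1ccc(S[C:2]([O:4][CH2:3][CH:1]=[CH2:9])=[S:5])nc1>>c1ccc(S[C:2](=[O:4])[S:5][CH2:9][CH:1]=[CH2:3])nc1`.

The step drawn here, read from left to right, is a concerted [3,3] rearrangement of an O-allylic thiono compound to the S-allylic thiolo compound.

Start with what the drawing shows. O4 and S5 both sit on C2, and C2 also carries a sulfur that leads to a pyridine ring. The allylic chain runs from O4 through C3 and C1 to C9. The sulfur end of C2 has to reach the far end of that chain, C9, while the chain lets go of O4 at C3. The other drawn bonds have to shift as well: C2-O4 rises to a double bond, S5-C2 drops to a single bond, C3-C1 rises to a double bond, and C1-C9 drops to a single bond. The pyridine ring and its sulfur stay as drawn on both sides.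

That leaves a few practical questions. Does the carbon-oxygen bond go first, or does the new carbon-sulfur bond start things off? Does the change come in one stage or two? How high is the climb, and where does the step end?

At the saddle point the reacting atoms form a ring of six atoms, in a chair shape, and the calculation finds a single imaginary frequency of 357i cm-1. The optimised structure has lengths of 2.71 Å for S5-C9 and 1.90 Å for O4-C3 at the transition state. For scale, the path has O4-C3 measuring 1.45 Å at the reactant end of the path and S5-C9 measuring 1.85 Å at the product end of the path.

A yardstick is needed next: by bond order is meant the Wiberg bond order in the IAO basis, by charge the IAO charge, at B3LYP-D3(BJ)/def2-SVP. How far has each of the two bonds come? O4-C3 has covered 52% of the way to its product bond order at the transition state, and S5-C9 has covered 24% of the way to its product bond order. As for the sequence, along the path O4-C3 changes before S5-C9. The motion at the saddle point tells the same kind of thing in another way: of the stretching of the two forming and breaking bonds in the imaginary mode, O4-C3 makes up 77%.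

What about the bonds that only shift? Around C2 the structure has a C2-O4 bond order of 1.43 at the transition state and an S5-C2 bond order of 1.43. In the chain it has a C3-C1 bond order of 1.32 and a C1-C9 bond order of 1.63.

Where does the charge sit as the oxygen lets go of its carbon? O4 carries -0.29 e on O4 at the reactant end of the path and -0.38 e on O4 at the transition state. S5 carries -0.18 e on S5 at the reactant end of the path and -0.14 e on S5 at the transition state.

Where between the two ends does this structure lie? The two forming and breaking bonds have made 38% of their change in bond order on average, and this is an early transition state. Along the path the bonds change in one stage, with a synchronicity of 0.63 at the transition state.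

Now the cost. For the energies, the level is PBE0-D3(BJ)/def2-SVP//B3LYP-D3(BJ)/def2-SVP in the gas phase and the energies are given in enthalpy, unless something else is named; a barrier is counted from the minimum at the reactant end of the path. The climb from `C=CCOC(=S)Sc1ccccn1` comes out as a barrier of 22.1 kcal/mol above the minimum at the reactant end of the path, in enthalpy at PBE0-D3(BJ)/def2-SVP//B3LYP-D3(BJ)/def2-SVP in the gas phase. The path ends at `C=CCSC(=O)Sc1ccccn1`, with a reaction energy of -13.1 kcal/mol between the minima at the two ends of the path, in enthalpy at PBE0-D3(BJ)/def2-SVP//B3LYP-D3(BJ)/def2-SVP in the gas phase.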